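Note to self on the ring closure of `C=[C:3]=[N:5]/[C:2](C)=[CH:6]/O` to `C=[C:3]1[N:5]=[C:2](C)[CH:6]1O`. The forecaster could see the two drawn structures, the list of bonds that change, and the method and medium that would be used. It could see no energy, no length and no bond order from the calculation.

What the drawings say by themselves is quickly told. The chain runs C3, N5, C2, C6. C3 is the middle carbon of the cumulated unit and carries a terminal methylene group. C2 carries the methyl group and C6 the hydroxyl group. The bond C6-C3 forms, and that joins the two ends of the chain into a four-membered ring. Within the chain, C2-C6 drops to a single bond, C2-N5 rises to a double bond, and N5-C3 drops to a single bond. The methylene group stays on C3, outside the ring.

Now the reasoning from the structures alone. The forecaster reasoned that this is a four-electron electrocyclic closure, and it thought that closing so short a chain onto itself is the hardest closure of its kind. It argued that the ends would have to twist, that the conjugation of the open chain would be given up on the way, and that C3 would have to bend out of its linear arrangement at a cost in energy. The forecaster thought that the hydroxyl group on C6 and an electrophilic C3 could bring the barrier down somewhat through a polar contribution. On balance it expected a high barrier. For the new bond, the forecaster pictured the two ends as still distant at the saddle point, as it thought typical when a small ring closes. The forecaster judged the driving force to be weak, and it concluded that the transition state should look like the ring product and lie late on the path.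

On to the calculation, geometry before energy. At the saddle point the reacting atoms form a ring of four atoms, and the optimised structure has a single imaginary frequency of 565i cm-1. As for how the path is built, the path runs in one stage. The new bond appears as C6-C3 measuring 2.07 Å at the transition state, against C6-C3 measuring 1.54 Å at the product end of the path. On that distance, the blind forecast of 2.05 Å for C6-C3 at the transition state was 0.02 Å too short, which counts as a hit.

The next question is how high the saddle point lies. Convention for the energies: the level is M06-2X/def2-TZVP//B3LYP-D3(BJ)/def2-SVP in the gas phase and the energies are given in electronic energy, unless something else is named; a barrier is counted from the minimum at the reactant end of the path. For the closure itself the computed result is a barrier in electronic energy above the minimum at the reactant end of the path at M06-2X/def2-TZVP//B3LYP-D3(BJ)/def2-SVP in the gas phase that comes to 31.9 kcal/mol. The blind forecast of 38.0 kcal/mol for the barrier in electronic energy above the minimum at the reactant end of the path at M06-2X/def2-TZVP//B3LYP-D3(BJ)/def2-SVP in the gas phase was 6.1 kcal/mol too high.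

What remains is where on the path the saddle point sits, and the bond orders speak to that. A word on definitions: by bond order is meant the Wiberg bond order in the IAO basis, by charge the IAO charge, at B3LYP-D3(BJ)/def2-SVP. The saddle point shows a C6-C3 bond order of 0.46 at the transition state, and C6-C3 has covered 44% of the way to its product bond order. The three chain bonds come with a C2-C6 bond order of 1.30, a C2-N5 bond order of 1.40 and an N5-C3 bond order of 1.47. Regarding the position of the saddle point, the blind forecast that the transition state would be late does not hold: the transition state is central.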